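A: On seeing `CC1(C(CO)=C([C@H]([C@H](C1)[OH:2])O)C)C.O=[C:5](C)[n+:3]1ccn(C)c1.[O-:7][C:1](=O)C>>C(O)C1C(C)(C[C@H]([O:2][C:5](=O)C)[C@H](O)C=1C)C.[C:1](C)(=O)[OH:7].c1[n:3]ccn1C` the forecaster thought of a tight ion pair that would give neutral molecules. The drawing shows an acyl transfer from an acyl imidazolium ion to an alcohol, with a carboxylate taking the proton.

B: Read me the structures before the reasoning.

A: The substrate is a six-membered carbon ring with one double bond, two ring hydroxyl groups and a hydroxymethyl group. O2 and H2 belong to one of the ring hydroxyl groups. In the acetyl methylimidazolium the acetyl carbon C5 is bonded to the ring nitrogen N3, which carries the formal positive charge as drawn. The acetate carries its formal negative charge on O7, bonded to C1. O2-C5 and H2-O7 form, while C5-N3 and O2-H2 break.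

B: What did the forecaster have to go on?

A: The forecaster was shown the drawings, the changing bonds, the method and the questions, and no number.

B: How did it reason toward the barrier?

A: The forecaster reasoned that the acyl carbonyl would be very electrophilic. It thought that the leaving group would be excellent. The forecaster judged that the cost would come mainly from reorganising the ion pair, bending the acyl group out of conjugation and pyramidalising C5. It guessed a barrier from that cost.

B: What about C5-N3, the bond that must break?

A: The forecaster expected C5-N3 to be clearly stretched at the transition state. It reasoned that C5 would become tetrahedral and that the neutral imidazole would be a good leaving group. It pictured partial cleavage of C5-N3 with the attack of O2 on C5 well developed.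

B: And how would the proton behave?

A: The forecaster reasoned that an alkoxide would be far more basic than acetate in the gas phase. It expected H2 to stay on O2 until the new carbon-oxygen bond had developed substantially. It expected H2 to move largely onto O7 once that had happened. The forecaster concluded that H2 should be shared at the transition state and closer to O7.

B: Now the calculation.

A: Behind both geometries and energies stands the neural network potential OrbMol v2. The potential imitates ωB97M-V/def2-TZVPD. A small network taught on like steps at the potential's target DFT level adjusted the electronic energies and left the geometries unchanged. Barriers are counted from the reactant-side minimum, in gas-phase electronic energy; in that minimum the molecules lie together as a single complex.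

B: How large is the barrier?

A: This step has a 14.6 kcal/mol barrier. The blind forecast of 12.0 kcal/mol for the barrier was 2.6 kcal/mol too low. The barrier is counted from one arrangement and conformer of the partners, and a lower one is not ruled out.

B: And the energy between the two sides?

A: Here the calculation reports an energy of reaction of -12.1 kcal/mol, between the path's two minima, the products staying together as one complex.

B: Then the bonds, beginning with the one to the imidazole.

A: Bond orders are of Wiberg's kind, from GFN2-xTB. The reactant has C5-N3 measuring 1.45 Å in the path's first minimum, and the saddle point has C5-N3 measuring 1.50 Å in the transition state. The forecast of 1.70 Å for C5-N3 lay 0.20 Å too long. That bond carries a bond order of 0.86 for C5-N3.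

B: How far has the new carbon-oxygen bond come?

A: The saddle point has O2-C5 at 1.93 Å at the saddle, and the product has an O2-C5 separation of 1.35 Å at the product end of the path. At the transition state the picture includes a bond order of 0.35 for O2-C5 at the saddle point. On the acetate side it includes a bond order of 1.25 for C1-O7.

B: That leaves the proton.

A: The reactant has O2-H2 measuring 0.99 Å at the path's start, and the saddle point has O2-H2 at 1.25 Å in the transition structure. The saddle point also carries a bond order of 0.35 for O2-H2 and a bond order of 0.48 for H2-O7. H2 is thus already leaving O2 while the new carbon-oxygen bond is less developed than the forecaster expected. On the receiving oxygen, the products have an H2-O7 distance of 0.97 Å at the product end of the path, and the saddle point has H2-O7 at 1.15 Å at the transition state. The guess of 1.12 Å for H2-O7 proved 0.03 Å too short. The electronic energies contain no zero-point energy, and a hydrogen moves in this step. A hydrogen bond that is not drawn joins a hydroxyl hydrogen that stays on its atom to a carbonyl oxygen at the transition state and at the end. At the end of this path the imidazole has left the carbon; a shallow tetrahedral adduct on the way is not ruled out at the reference level.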